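`O=[N+]([O-])c1cccc([C:6]#[N+:7][CH-:9][C:3](C(F)(F)F)=[CH2:2])c1`

Let us begin with what sits around the reacting atoms. C6 carries an aryl ring with a nitro group at the meta position, and it is bonded to N7, which holds the formal positive charge. C9 holds one hydrogen and the formal negative charge. C3 carries a trifluoromethyl group, and C2 is a bare methylene end. We put the whole step on the board: `O=[N+]([O-])c1cccc([C:6]#[N+:7][CH-:9][C:3](C(F)(F)F)=[CH2:2])c1>>O=[N+]([O-])c1cccc([C:6]2=[N:7][CH:9]=[C:3](C(F)(F)F)[CH2:2]2)c1`.

The step drawn here, read from left to right, is a 1,5-electrocyclisation of a C-vinyl nitrile ylide.

The product holds a five-membered ring. Reading the drawing, we see C6-C2 as the new bond. C3-C2 drops to a single bond, C9-C3 rises to a double bond, and C6-N7 goes from a triple to a double bond. By bond order is meant the Wiberg bond order in the IAO basis, by charge the IAO charge, at B3LYP-D3(BJ)/def2-SVP.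

So we have some questions for the saddle point. How far has C6-C2 come there? Where do the other bonds of the ring stand? Does charge move at the two carbons that join?

The transition state, with a single imaginary frequency of 363i cm-1, has C6-C2 at 2.46 Å at the transition state. The ring in the product has C6-C2 at 1.51 Å at the product end of the path. In terms of bond order, C6-C2 has made 25% of its change in bond order at the transition state, and we read a C6-C2 bond order of 0.32. Along the carbon chain we find a C3-C2 bond order of 1.55 and a C9-C3 bond order of 1.30. At nitrogen we find a C6-N7 bond order of 1.88 and a C9-N7 bond order of 1.41. This is an early transition state, and the path runs in one stage.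

Now the two joining carbons. The calculation has C6 with a charge of -0.03 e at the reactant end of the path and C6 with a charge of 0.04 e at the transition state. For the methylene end we have C2 with a charge of -0.29 e at the reactant end of the path and C2 with a charge of -0.31 e at the transition state.

That leaves two questions: how high is the climb, and where does the step end? The setting, unless another is named: electronic energy, PBE0-D3(BJ)/def2-SVP//B3LYP-D3(BJ)/def2-SVP, the gas phase, with a barrier measured from the minimum at the reactant end of the path. For this closure we get a barrier of 11.1 kcal/mol at PBE0-D3(BJ)/def2-SVP//B3LYP-D3(BJ)/def2-SVP in the gas phase, in electronic energy, above the minimum at the reactant end of the path. The step ends with a reaction energy of -52.0 kcal/mol at PBE0-D3(BJ)/def2-SVP//B3LYP-D3(BJ)/def2-SVP in the gas phase, in electronic energy, between the minima at the two ends of the path.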